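Which nitrogen of the azide bonds to which carbon of the alkene, and how high is each barrier?

Let us start with what the drawings show. Take the azide, `N#CC[N:3]=[N+:8]=[N-:7]`. N3 carries the cyanomethyl group, N8 is the central nitrogen, and N7 is the terminal nitrogen. Now take the alkene, `COC(=O)O[CH:2]=[C:5](C)C`. C2 carries one hydrogen and the oxygen of the carbonate group, while C5 carries two methyl groups.

Either end of the azide can reach either end of the double bond, so there is a fork. In one path N3-C2 and N7-C5 form, and this is the methyl-bearing carbon at terminal nitrogen path: `N#CC[N:3]=[N+:8]=[N-:7].COC(=O)O[CH:2]=[C:5](C)C>>COC(=O)O[C@@H:2]1[N:3](CC#N)[N:8]=[N:7][C:5]1(C)C`. In the other path N3-C5 and N7-C2 form, and this is the methyl-bearing carbon at substituted nitrogen path: `N#CC[N:3]=[N+:8]=[N-:7].COC(=O)O[CH:2]=[C:5](C)C>>COC(=O)O[C@H:2]1[N:7]=[N:8][N:3](CC#N)[C:5]1(C)C`. Each product holds a ring of five atoms: C2, C5, N3, N8 and N7. In both products C2-C5 drops to a single bond, and so does N3-N8. Look at what separates the two products: the nitrogen with the cyanomethyl group is bonded to C2 in one and to C5 in the other.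

What would one expect from the structures alone? The forecaster reasoned that the carbonate oxygen would donate into the double bond. The forecaster reasoned that C5 would then be the nucleophilic end of the alkene and that C2 would accept electron density. The forecaster argued that N7 would be the electrophilic end of the azide and that N3 would behave as the nucleophile. The forecaster thought that pairing C5 with N7 and C2 with N3 would match these polarities. The forecaster thought that the reversed pairing would be mismatched and that its barrier would rise. The forecaster judged that the space taken up by the groups would point the same way. The forecaster expected that bonding C5 to N7 would be preferred by a clear margin.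

Before any energy, one convention: unless something else is named, barriers are counted from the separated molecules and given in electronic energy, in the gas phase, at ωB97M-V/def2-TZVP//B3LYP-D3(BJ)/def2-SVP. Turning to the two barriers, the blind forecast that the methyl-bearing carbon at terminal nitrogen path would have the lower barrier holds: the barrier in electronic energy above the separated molecules at ωB97M-V/def2-TZVP//B3LYP-D3(BJ)/def2-SVP in the gas phase on the methyl-bearing carbon at substituted nitrogen path, 21.2 kcal/mol, is higher than that on the methyl-bearing carbon at terminal nitrogen path, 16.2 kcal/mol. The blind forecast of 4.0 kcal/mol for the gap by which the methyl-bearing carbon at terminal nitrogen path would lie below the other, both barriers taken in electronic energy above the separated molecules at ωB97M-V/def2-TZVP//B3LYP-D3(BJ)/def2-SVP in the gas phase, came out 1.0 kcal/mol too small, which counts as a hit. Set side by side in the calculation, the barrier in electronic energy above the separated molecules at ωB97M-V/def2-TZVP//B3LYP-D3(BJ)/def2-SVP in the gas phase of the methyl-bearing carbon at terminal nitrogen path lies 5.0 kcal/mol below that of the methyl-bearing carbon at substituted nitrogen path. The methyl-bearing carbon at terminal nitrogen path is favoured over the methyl-bearing carbon at substituted nitrogen path, of the paths computed.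

What do the two transition states look like? The terms come before the numbers: by bond order is meant the Wiberg bond order in the IAO basis, by charge the IAO charge, at B3LYP-D3(BJ)/def2-SVP. The transition state is early in both paths. Start with what the two paths share: the two paths are about the same in the mean share of their change in bond order that the two forming bonds have made, the charge on N3 and the charge on N7, all at the transition state.

Now for what differs between them. The optimised structures have a synchronicity of 0.84 at the transition state of the methyl-bearing carbon at terminal nitrogen path and a synchronicity of 0.89 at the transition state of the methyl-bearing carbon at substituted nitrogen path. On the two alkene carbons, the calculation places 0.09 e on C2 at the transition state of the methyl-bearing carbon at terminal nitrogen path and 0.02 e on C5. The other transition state carries 0.07 e on C5 at the transition state of the methyl-bearing carbon at substituted nitrogen path and 0.03 e on C2.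

At the product end of the two paths, the reaction energy in electronic energy between the separate, relaxed molecules of the two sides at ωB97M-V/def2-TZVP//B3LYP-D3(BJ)/def2-SVP in the gas phase on the methyl-bearing carbon at substituted nitrogen path, -32.9 kcal/mol, is higher than that on the methyl-bearing carbon at terminal nitrogen path, -39.6 kcal/mol. The energies from the level used for the geometries stand beside all of these: the barrier in electronic energy above the separated molecules at B3LYP-D3(BJ)/def2-SVP in the gas phase on the methyl-bearing carbon at substituted nitrogen path, 14.4 kcal/mol, is higher than that on the methyl-bearing carbon at terminal nitrogen path, 8.7 kcal/mol.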